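`CC[C:1](C)=[N+:3]=[N-:4].COC[C:2]#[CH:8]`

Bonds to make: C1-C8 and N4-C2, in `CC[C:1](C)=[N+:3]=[N-:4].COC[C:2]#[CH:8]>>CC[C@@:1]1(C)[N:3]=[N:4][C:2](COC)=[CH:8]1`. Bonds to break outright: none; everything else that changes is bond order. Left of the plus sign stands a diazo compound, with C1 joined to N3 and N3 joined to N4, N3 drawn with a formal plus charge and N4 with a formal minus charge. Right of it stands methyl propargyl ether, a terminal alkyne with the triple bond between C8 and C2. As drawn, from left to right, this step is a 1,3-dipolar cycloaddition of a diazo compound to an alkyne.

Now the atoms one by one. C1 is the diazo carbon; it carries a methyl and an ethyl group and no hydrogen. N3 is the middle nitrogen, bonded to C1 and N4 and carrying no group. N4 is the end nitrogen, bonded to N3 alone. On the alkyne, C8 is the terminal carbon and carries one hydrogen. C2 is the internal carbon and carries a methoxymethyl group: a methylene joined to C2, then the ether oxygen, then a methyl. So the oxygen sits on no reacting atom; it stands two bonds away from C2.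

Pairing them up as drawn: C1 forms a new bond to C8, the hydrogen-bearing end of the alkyne. N4 forms a new bond to C2, the end with the methoxymethyl group. C1-N3 drops to a single bond. C8-C2 drops to a double bond. At the saddle point the reacting atoms form a ring of five atoms.

The product is `CC[C@:1]1(C)[CH:8]=[C:2](COC)[N:4]=[N:3]1`. Going round its ring: C1, N3, N4, C2, C8, then back to C1, five atoms in all. The drawn ring holds a double bond between N3 and N4 and another between C2 and C8, and it has no formal charges left. C1 is now a ring carbon with four different neighbours, namely the methyl group, the ethyl group, N3 and C8, and it is drawn with one definite configuration. C8 keeps its hydrogen and C2 keeps its methoxymethyl group, and nothing leaves: every atom of both partners is still there in the product.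

Energies are electronic, at B3LYP-D3(BJ)/def2-SVP in the gas phase, counted from the complex of the two partners; how far a bond has come means the share made of its change in Wiberg bond order between the path's two ends. This step's barrier is 11.6 kcal/mol and its reaction energy -52.9 kcal/mol. At the saddle point C1-C8 measures 2.23 Å (bond order 0.29) and N4-C2 measures 2.40 Å (bond order 0.21). The 233 steps of its class, computed alike, have a median of 27% for how far the two forming bonds have come at the saddle point, and eight of ten lie between 23% and 30%; here it is 24% on the mean: this step lies at the lower edge of that span, within a point of its end. Cut in two at their median reaction energy, -44.0 kcal/mol, these steps part so: the more downhill half has its saddle points at a median of 25%, the other half at 28%: in this class the bonds have come less far at the saddle points of the more downhill steps; this step is of the more downhill half. Three classes, computed alike and ordered by their median reaction energies, each with that median and, behind it, the median of how far the bonds have come at its saddle points: this step's own class, 233 steps: -44.0 kcal/mol, 27%; 90 steps of the kind a [3,3]-sigmatropic rearrangement of an allylic imidate to an amide (the Overman type): -19.1 kcal/mol, 45%; 284 steps of the kind a four-electron ring opening of a 1-azetine: -6.2 kcal/mol, 46%. On a next step of this step's class allow for 4 points to either side of the class's median: eight of ten or more of its steps lie within that; less far the more downhill that next step is.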